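`C/[CH:9]=[CH:3]/[CH2:1][SiH2:6]c1ccc(Br)cc1`

The silicon atom Si6 carries two hydrogens, a para-bromophenyl ring and the methylene carbon C1. C1 bears two hydrogens and is bonded to C3, an alkene carbon with one hydrogen. C3 is double-bonded to C9, which carries one hydrogen and a methyl group. In the reactant `C/[CH:9]=[CH:3]/[CH2:1][SiH2:6]c1ccc(Br)cc1`, the methyl group and C1 stand trans across this double bond; with its reacting atoms labelled, the molecule is `C/[CH:9]=[CH:3]/[CH2:1][SiH2:6]c1ccc(Br)cc1`. The reacting atoms are thus Si6 and the chain of three carbons C1, C3 and C9, with silicon attached at the C1 end and the methyl group at the C9 end. The aryl ring and its bromine stay attached to silicon throughout the drawn change. In this step, Si6-C9 forms and Si6-C1 breaks, which carries the silicon group from one end of the chain to the other. In the same step, C1-C3 rises to a double bond and C3-C9 drops to a single bond. The whole change is written `C/[CH:9]=[CH:3]/[CH2:1][SiH2:6]c1ccc(Br)cc1>>C[C@@H:9]([CH:3]=[CH2:1])[SiH2:6]c1ccc(Br)cc1`. The product is `[CH2:1]=[CH:3][C@H:9](C)[SiH2:6]c1ccc(Br)cc1`. In it, C1 is a terminal methylene carbon and C3 is the alkene carbon next to it, still with its one hydrogen. C9 now holds four different substituents: Si6, the methyl group, one hydrogen and the vinyl group made up of C3 and C1. C9 is therefore a stereocentre, drawn here with one configuration. Si6 keeps its two hydrogens and the para-bromophenyl ring. Reactant and product are isomers.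

This reaction's class has a card, which rests on 33 reactions of our own computing; each is, as drawn, a 1,3-silyl shift of an allylsilane, and has a path that joins its two ends; all of them start from an (E)- or (Z)-3-substituted allylsilane with three hydrogens on silicon, an (E)-3-substituted allyldimethylsilane, or an (E)-crotylsilane with two hydrogens and an aryl or tert-butyl group on silicon; of this reaction the same holds, and the card was counted without it. The level is ωB97M-V/def2-TZVP//B3LYP-D3(BJ)/def2-SVP in the gas phase, the energies are electronic, and a barrier counts from the minimum at the reactant end of the path. The card's barriers have a median of 47.1 kcal/mol, which is the card's estimate for this reaction; eight of ten lie between 45.4 kcal/mol and 49.9 kcal/mol. With each member left out in turn, the median of the others misses its barrier by 1.8 kcal/mol on the mean and comes within two kcal/mol for 76% of them. Computed for this reaction itself, the barrier is 45.6 kcal/mol. This barrier lies inside the span in which eight of ten of the card's barriers lie. The estimate is 1.5 kcal/mol too high; this miss is about as large as the card's mean error, 1.8 kcal/mol. At the saddle point, Si6-C9: between 2.29 Å and 2.40 Å in eight of ten of the card's reactions, 2.36 Å in their median, which is the estimate, 2.29 Å in the calculation, 0.07 Å apart; Si6-C1: between 2.33 Å and 2.49 Å in eight of ten of the card's reactions, 2.37 Å in their median, which is the estimate, 2.34 Å in the calculation, 0.03 Å apart. The saddle point is central, judged by how far the bond changes have come.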